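Take a good look at the structures: `c1ccccc1/[CH:3]=[CH:2]/C(n1ccc2c1ccc(Cl)c2)=O.[CH:9]1[CH:1]=[CH:6]C[CH:8]=1.FC(F)(F)c1cc(NC(=S)Nc2cc(C(F)(F)F)cc(C(F)(F)F)c2)cc(c1)C(F)(F)F>>O=C(n1ccc2c1ccc(Cl)c2)[C@H:2]1[C@H:8]2C[C@@H:6]([C@@H:3]1c1ccccc1)[CH:1]=[CH:9]2.FC(F)(F)c1cc(cc(C(F)(F)F)c1)NC(=S)Nc1cc(C(F)(F)F)cc(C(F)(F)F)c1`.

The forecaster's first thought was that the diaryl thiourea should stay covalently unchanged and should hold the carbonyl oxygen through its two nitrogen-bound hydrogens. The forecaster reasoned that this would draw electron density out of the alkene. The forecaster was shown the structures, the bonds that change, the method and what was asked, but no number. This is a Diels-Alder reaction of an unsaturated carbonyl compound with a thiourea beside it.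

So which end of the alkene should react more readily? The forecaster reasoned that the carbonyl group would polarize the alkene and make C3 the electrophilic end. The forecaster judged the acyl group a fairly strong acceptor, since the lone pair of the indole nitrogen would be tied up in its ring. You would then expect early attack of diene terminus C6 on C3, with the negative charge spread into the carbonyl group and the thiourea. The phenyl group on C3 should work against this, because its conjugation with the alkene would be partly lost. The forecaster expected polarization to dominate. It guessed C3-C6 as the shorter bond at the saddle point and C2-C8 as the longer one.

And the barrier? The forecaster reasoned that an activated alkene would meet the cyclopentadiene with a low intrinsic barrier. The phenyl group would raise it, and the thiourea would lower it. The forecaster thought that counting from the bound reactants would raise the apparent barrier, because their contacts would have to be reorganized. The forecaster concluded with a single value from these effects.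

Now you can turn to the calculation. The neural network potential OrbMol v2 gave the geometries and energies. The potential was trained to match ωB97M-V with def2-TZVPD. Energies and geometries both include a correction from a small network taught on like steps at the potential's target DFT level. The zero is the starting minimum, in gas-phase electronic energy; in that minimum the molecules form one complex.

How high is the barrier? The computation shows a 16.6 kcal/mol barrier. The blind guess of 16.0 kcal/mol for the barrier was 0.6 kcal/mol too low. For the step as a whole you have an energy of reaction of -24.2 kcal/mol, from start to end of the path, where the products stay together as one complex. Only one starting arrangement and conformer of the partners was followed.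

What does the transition state look like? Wiberg bond orders stem from GFN2-xTB. Among the diene carbons you read a C6-C1 bond order of 1.43 at the saddle point, a C1-C9 bond order of 1.40 and a C9-C8 bond order of 1.49. Between the alkene carbons of the substrate there is a C2-C3 bond order of 1.40.

What about the new bond at the phenyl-bearing carbon? The saddle point has a C3-C6 bond order of 0.35 and C3-C6 measuring 2.12 Å. The forecast of 2.10 Å for C3-C6 proved 0.02 Å too short. Compare C3-C6 measuring 1.56 Å at the product end of the path.

Next comes the new bond at the carbon bearing the carbonyl group, with C2-C8 at 1.57 Å at the product end. The saddle point carries a C2-C8 bond order of 0.25 in the transition structure and C2-C8 measuring 2.31 Å at the saddle point. The forecast of 2.55 Å for C2-C8 came out 0.24 Å too long. The drawing leaves out a hydrogen bond from a hydrogen on nitrogen of the diaryl thiourea to a carbonyl oxygen, present at all three points. The carbonyl group on the alkene lies away from the diene (exo), and the other approach is not told here.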